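A: In `C[Si](C)(C)O[C:1]([S:8][CH2:2][CH:5]=[CH2:7])=[CH2:9]>>C[Si](C)(C)O[C:1](=[S:8])[CH2:9][CH2:7][CH:5]=[CH2:2]`, start on the left at C1: it carries a trimethylsilyloxy group, the sulfur S8 and a double bond to C9, a methylene end with two hydrogens.

B: And what hangs on S8?

A: An allyl group. C2 is the methylene bonded to S8, C5 is the next carbon, with one hydrogen, and C7 is a methylene end, doubly bonded to C5.

B: Then trace the chain from C9 to C7.

A: It runs C9, C1, S8, C2, C5, C7: six atoms in a row, with a double bond at each end of the row and the sulfur in third place. The two end carbons, C9 and C7, are the atoms that the right side joins.

B: Read the right side for me. Where has the trimethylsilyloxy group gone?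

A: It stays on C1. There C1 carries S8 as a doubly bonded sulfur and a chain running through C9 and C7 to C5, and C2 is the methylene end of a double bond to C5.

B: So the allyl group has left sulfur and sits on carbon, attached by its other end?

A: Yes. It is held through C2 on the left and through C7 on the right. One carbon-carbon bond forms between the two ends of the row, and one carbon-sulfur bond breaks in the middle of it.

B: And the double bonds?

A: The double bond between C9 and C1 is replaced by one between C1 and S8, and the one between C5 and C7 by one between C2 and C5, all in the same step.

B: What do the reacting atoms look like at the saddle point?

A: The optimised transition state has them in a ring of six atoms, a chair.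

B: How high does that chair lie?

A: Each number in a solvent rests on single points at the gas-phase geometries, in electronic energy at B3LYP-D3(BJ)/def2-SVP, and is set against the gas phase; the barrier is counted from the minimum at the reactant end of the path; up to 0.5 kcal/mol counts as about the same. The calculation gives this step a barrier of 15.3 kcal/mol in the gas phase.

B: With the conductor-like model, acetonitrile raises the barrier by 0.3 kcal/mol; toluene raises it by 0.2 kcal/mol: both count as about the same as in the gas phase.

A: With SMD, acetonitrile raises the barrier by 0.1 kcal/mol; toluene lowers it by 0.2 kcal/mol: both count as about the same as in the gas phase.

B: Which of the two continuum models is used, the conductor-like one or SMD, moves the barrier by no more than 0.5 kcal/mol for either solvent.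

A: The charges are IAO charges. The labelled atoms as drawn are C1, S8, C2, C5, C7 and C9: at them C9-C7 forms, S8-C2 breaks, C1-S8 rises to a double bond, C2-C5 rises to a double bond, C9-C1 drops to a single bond and C5-C7 drops to a single bond.

B: At the transition state the labelled atoms bear 0.16 e less charge, signs aside, than at the reactant end of the path. Of every 100 steps computed alike whose labelled atoms bear over 0.10 e less charge, signs aside, at the transition state, acetonitrile in the conductor-like model lowers the barrier in 31, leaves it about the same in 36 and raises it in 33: this step is one of the 36 with about the same barrier; in SMD acetonitrile leaves this step's barrier about the same.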